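Reading the drawing first: `CC(C)c1ccc(Nc2cc(NC3CC3)n3ncc(C#N)c3n2)[c:8]c1N(C[CH:4]=[CH2:2])C(=O)C>>c1c(NC2CC2)n2c(c(C#N)cn2)nc1Nc1[c:8]2[CH2:2][CH:4]CN(c2c(C(C)C)cc1)C(C)=O`. C8 is the radical carbon of the arene. One neighbour of C8 is the ring carbon that bears the amide nitrogen, and the other is the ring carbon whose amino group links to the fused, cyano-bearing heterocycle. The amide nitrogen carries an acetyl group and the allyl group, with C4 as the inner alkene carbon and C2 as the terminal methylene. An isopropyl group stands on the arene next to the nitrogen-bearing carbon.

The step is an attack of an aryl radical on an allyl group that closes a six-membered ring.

C2-C8 is the one bond that forms, and C2-C4 becomes a single bond. In the product the radical centre sits on C4.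

The forecaster reasoned that aryl radicals were very reactive. It expected that forming a sigma bond at the expense of a pi bond would be strongly exothermic. The transition state should therefore be early, with a long forming bond. The forecaster thought the short tether would make the reach of the radical orbital to C2 awkward. It expected a barrier above that of a typical intermolecular aryl addition for that reason.

Now the saddle point. The optimised structure shows C2-C8 at 2.33 Å at the transition state and a C2-C4 distance of 1.34 Å at the saddle. For comparison, the alkene bond has C2-C4 measuring 1.32 Å at the path's start and a C2-C4 distance of 1.49 Å at the product end of the path. The new bond shows C2-C8 at 1.51 Å at the end of the path.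

The blind forecast of 2.30 Å for C2-C8 in the transition structure proved 0.03 Å too short.

Next, the energies. The energies and coordinates were computed with a neural network potential named OrbMol v2. Gas-phase electronic energy is meant, counted from the path's first minimum. The calculation finds a barrier of 5.2 kcal/mol. The barrier belongs to a single starting conformer.

As for the climb, the blind guess of 8.0 kcal/mol for the barrier turned out 2.8 kcal/mol too high.

The step as a whole carries a -38.1 kcal/mol reaction energy, between the path's two minima. The potential imitates ωB97M-V in def2-TZVPD.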